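The task is to follow the step `C/[CH:5]=[CH:9]/C.Fc1c(F)c(F)c([C:4](=[O:3])[O:6][OH:7])c(F)c1F>>C[C@@H:5]1[C@@H:9](C)[O:7]1.Fc1c(F)c(F)c([C:4]([OH:3])=[O:6])c(F)c1F` from its reactant end to its product end and to say where the transition state lies, how high the barrier stands and in what sequence the bonds change. The step drawn here, read from left to right, is an epoxidation of an alkene by a peracid (the Prilezhaev reaction).

At the reactant end stand two molecules. The alkene `C/[CH:5]=[CH:9]/C` joins C5 and C9 by a double bond, and each of these two carbons carries one methyl group. The peracid `[O:3]=[C:4]([O:6][OH:7])c1c(F)c(F)c(F)c(F)c1F` carries on C4 a doubly bonded O3 and a singly bonded O6; O6 is joined to O7, O7 to H7, and C4 is also bonded to a six-membered ring with five fluorine atoms. The products as drawn are `C[C@H:5]1[O:7][C@@H:9]1C`, a three-membered ring of C5, C9 and O7, and `[O:6]=[C:4]([OH:3])c1c(F)c(F)c(F)c(F)c1F`, in which C4 has O6 as its doubly bonded oxygen and O3 holds the former H7. Three bonds must form: C5-O7 and C9-O7, which close that ring, and H7-O3. Two must break: O7-H7 and O7-O6. C5-C9 drops to a single bond, O6-C4 rises to a double bond and C4-O3 drops to a single bond.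

Here the level is B3LYP-D3(BJ)/def2-SVP in the gas phase, energies are told in electronic energy and a barrier is measured from the complex of the two partners, save where something else is named. By bond order is meant the Wiberg bond order in the IAO basis.

The atoms to watch are O7 and its partners C5, C9 and O6, and then H7 with O3. Once 25% of the stretch of the path in which the bonds change lies behind, the electronic energy at B3LYP-D3(BJ)/def2-SVP in the gas phase has come to 13.6 kcal/mol above the complex of the two partners; C5-O7 measures 2.19 Å (bond order 0.21), C9-O7 measures 2.21 Å (0.20), H7-O3 measures 1.72 Å (0.11), O7-H7 measures 1.00 Å (0.75), O7-O6 measures 1.74 Å (0.62).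

Where does the transition state lie? The transition state comes at 32% of the stretch of the path in which the bonds change. How high is it? The climb to it comes out as a barrier of 14.0 kcal/mol at B3LYP-D3(BJ)/def2-SVP in the gas phase, in electronic energy, above the complex of the two partners. Beside it, on the same path, stands a barrier of 22.1 kcal/mol at ωB97M-V/def2-TZVP//B3LYP-D3(BJ)/def2-SVP in the gas phase, in electronic energy, above the complex of the two partners. How far have the bonds come at that point? Judged by how far the bond changes have come at the transition state, 23% on average (under 40% early, over 60% late), the transition state is early; the per cent of the stretch says where it lies on the way, which is another measure. Which of the changing bonds has come further there? At the transition state, C5-O7 and C9-O7 are about equally far along, and at the transition state, C5-O7 is further along than H7-O3. At the transition state, O7-H7 is less advanced than O7-O6.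

Do the bonds change together or one after the other? Along the path C5-O7 and C9-O7 change together, and along the path H7-O3 and O7-H7 change together. As for the sequence, along the path H7-O3 lags behind C5-O7. For the breaking bond O7-O6, along the path O7-O6 changes before O7-H7. The path has a single stage.

The next place to look is O7-O6, along with the pair H7-O3 and O7-H7. Once 73% of the stretch of the path in which the bonds change lies behind, the electronic energy at B3LYP-D3(BJ)/def2-SVP in the gas phase has come to 3.8 kcal/mol below the complex of the two partners; C5-O7 measures 1.72 Å (bond order 0.68), C9-O7 measures 1.74 Å (0.67), H7-O3 measures 1.57 Å (0.24), O7-H7 measures 1.08 Å (0.61), O7-O6 measures 2.18 Å (0.10).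

The point at 73% of that stretch is not the path's end: its energy stands 58.5 kcal/mol above the minimum at the product end of the path. The calculation gives a -62.3 kcal/mol reaction energy at B3LYP-D3(BJ)/def2-SVP in the gas phase, in electronic energy, between the minima at the two ends of the path.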